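Look first at the groups on the reacting atoms of `COC(=O)[CH:7]=[N+:5]=[N-:3].CN(C)C(=O)[C:9]#[CH:4]>>COC(=O)[C@@H:7]1[N:5]=[N:3][C:9](C(=O)N(C)C)=[CH:4]1`. An ester group sits on C7, which is bound to N5, and N3 ends the diazo unit. On the alkyne, a dimethylamide group sits on C9, and C4 bears a hydrogen.

The step drawn here, read from left to right, is a 1,3-dipolar cycloaddition of a diazo compound to an alkyne.

Which bonds must change? Two bonds form, C7-C4 and N3-C9. C7-N5 drops to a single bond, and C4-C9 drops from a triple to a double bond. The product holds a five-membered ring of C7, N5, N3, C9 and C4.

What should the substituents do to the climb? The forecaster reasoned that the ester group would spread the negative charge of the diazo unit. It reasoned that the carbon end of the dipole would then be less nucleophilic. The forecaster thought the dimethylamide group would draw electron density from the alkyne. With both partners carrying such groups, the orbital match should be less favourable. The forecaster guessed the height of the barrier from that match.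

And what of the energy of the whole step? The forecaster reasoned that two strong sigma bonds would replace one alkyne pi bond and the weak carbon-nitrogen pi component. It reasoned that the charge separation of the dipole would be released. The lost conjugation of the ester with the diazo unit should trim the gain. The forecaster expected an exothermic step.

How high is the barrier? For what comes, unless something else is named, barriers are counted from the separated molecules and given in electronic energy, in the gas phase, at ωB97M-V/def2-TZVP//B3LYP-D3(BJ)/def2-SVP. The calculation gives a 15.4 kcal/mol barrier at ωB97M-V/def2-TZVP//B3LYP-D3(BJ)/def2-SVP in the gas phase, in electronic energy, above the separated molecules. The blind forecast of 17.0 kcal/mol for the barrier in electronic energy above the separated molecules at ωB97M-V/def2-TZVP//B3LYP-D3(BJ)/def2-SVP in the gas phase lies 1.6 kcal/mol over the calculated value and counts as a hit.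

What does the kind of energy do to that figure? Adding zero-point energy brings us to a 16.2 kcal/mol barrier at ωB97M-V/def2-TZVP//B3LYP-D3(BJ)/def2-SVP in the gas phase, in electronic energy with zero-point energy, above the separated molecules. The enthalpy of activation is the enthalpy difference between the saddle point and the starting molecules, which adds zero-point, thermal and pressure-volume terms to the electronic energy. Its value appears as a 15.9 kcal/mol barrier at ωB97M-V/def2-TZVP//B3LYP-D3(BJ)/def2-SVP in the gas phase, in enthalpy, above the separated molecules. The next kind of energy yields a 28.6 kcal/mol barrier at ωB97M-V/def2-TZVP//B3LYP-D3(BJ)/def2-SVP in the gas phase, in free energy (harmonic, 1 atm), above the separated molecules. Treating the low modes after Grimme yields a 29.9 kcal/mol barrier at ωB97M-V/def2-TZVP//B3LYP-D3(BJ)/def2-SVP in the gas phase, in free energy (low modes after Grimme, 1 atm), above the separated molecules. The standard state comes last, with a 26.7 kcal/mol barrier at ωB97M-V/def2-TZVP//B3LYP-D3(BJ)/def2-SVP in the gas phase, in free energy (harmonic, 1 M), above the separated molecules for the harmonic modes and a 28.0 kcal/mol barrier at ωB97M-V/def2-TZVP//B3LYP-D3(BJ)/def2-SVP in the gas phase, in free energy (low modes after Grimme, 1 M), above the separated molecules for the Grimme treatment.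

From where is the climb counted? The two partners also form a complex, and this second zero carries a 22.3 kcal/mol barrier at ωB97M-V/def2-TZVP//B3LYP-D3(BJ)/def2-SVP in the gas phase, in electronic energy, above the complex of the two partners. In free energy, the same zero carries a 23.3 kcal/mol barrier at ωB97M-V/def2-TZVP//B3LYP-D3(BJ)/def2-SVP in the gas phase, in free energy (harmonic, 1 atm), above the complex of the two partners.

Where does the step lead? The path ends with a -41.0 kcal/mol reaction energy at ωB97M-V/def2-TZVP//B3LYP-D3(BJ)/def2-SVP in the gas phase, in electronic energy, between the minima at the two ends of the path. Beside it stands a -37.4 kcal/mol reaction energy at B3LYP-D3(BJ)/def2-SVP in the gas phase, in electronic energy, between the minima at the two ends of the path. The separate molecules yield a -47.9 kcal/mol reaction energy at ωB97M-V/def2-TZVP//B3LYP-D3(BJ)/def2-SVP in the gas phase, in electronic energy, between the separate, relaxed molecules of the two sides. The blind forecast of -48.0 kcal/mol for the reaction energy in electronic energy between the separate, relaxed molecules of the two sides at ωB97M-V/def2-TZVP//B3LYP-D3(BJ)/def2-SVP in the gas phase lies 0.1 kcal/mol under the calculated value and counts as a hit.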